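The whole reaction starts from one small ring, `CO[C@@H]1C(=O)C=C1OC(F)(F)F`, labelled `CO[C@@H:7]1[C:9](=O)[CH:8]=[C:3]1OC(F)(F)F`. It has four ring atoms. C7 is the saturated ring carbon and bears a methoxy group and a hydrogen. On one side of it stands C9, the carbonyl carbon; on the other stands C3, which bears the trifluoromethoxy group. C8 carries one hydrogen and links C9 to C3, and the ring's double bond lies between C8 and C3.

What happens to this ring? C9-C7 breaks and the ring opens. C9-C8 rises to a double bond, C3-C7 rises to a double bond, and C8-C3 drops to a single bond. On the Z-alkene path the step reads `CO[C@@H:7]1[C:9](=O)[CH:8]=[C:3]1OC(F)(F)F>>CO/[CH:7]=[C:3](\OC(F)(F)F)[CH:8]=[C:9]=O`.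

Do the two paths change different bonds? They change the same ones, and they go by the shape of the new alkene: the Z-alkene `CO/C=C(/C=C=O)OC(F)(F)F` on one path, the E-alkene `CO/C=C(\C=C=O)OC(F)(F)F` on the other.

Which of them should meet the lower barrier? The forecaster reasoned that the two paths would differ only in the sense of rotation at C7. It expected the methoxy group to swing outward, away from the ketene arm, on the way to the Z-alkene. It expected the same group to swing inward, toward C8 and C9, on the way to the E-alkene. The forecaster argued that an inward lone pair on the methoxy oxygen would be forced against the electron-rich end of the breaking bond. An outward methoxy group should donate into the emerging pi system. The forecaster pictured an inward methoxy group pushed against the hydrogen on C8 and against C9. It judged that the trifluoromethoxy group on C3 would influence both paths alike, because C3 would not rotate. The forecaster expected that the Z-alkene path would have the lower barrier. It guessed a size for the gap between the two barriers too.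

Unless something else is named, an energy here is an electronic energy at ωB97M-V/def2-TZVP on geometries from B3LYP-D3(BJ)/def2-SVP in the gas phase, and a barrier is counted from the reactant at its lowest located minimum. The blind forecast that the Z-alkene path would have the lower barrier holds: the barrier in electronic energy above the reactant at its lowest located minimum at ωB97M-V/def2-TZVP//B3LYP-D3(BJ)/def2-SVP in the gas phase on the E-alkene path, 34.7 kcal/mol, is higher than that on the Z-alkene path, 24.1 kcal/mol. As for the size of the gap, the blind forecast of 4.0 kcal/mol for the gap by which the Z-alkene path would lie below the other, both barriers taken in electronic energy above the reactant at its lowest located minimum at ωB97M-V/def2-TZVP//B3LYP-D3(BJ)/def2-SVP in the gas phase, came out 6.6 kcal/mol too small.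

Where does that leave the fork? The Z-alkene path is favoured over the E-alkene path, of the paths computed, and the barrier in electronic energy above the reactant at its lowest located minimum at ωB97M-V/def2-TZVP//B3LYP-D3(BJ)/def2-SVP in the gas phase of the E-alkene path lies 10.6 kcal/mol above that of the Z-alkene path.

How far has the ring opening come at each saddle point? Bond orders are Wiberg bond orders in the IAO basis, at B3LYP-D3(BJ)/def2-SVP. The share of its change in bond order that C9-C7 has made at the Z-alkene transition state, 57%, and that at the E-alkene transition state, 57%, are about the same.

And where does the saddle point stand between reactant and product? The transition state is central in both paths.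

How do the two products stand against the reactant? The reaction energy in electronic energy between the separate, relaxed molecules of the two sides at ωB97M-V/def2-TZVP//B3LYP-D3(BJ)/def2-SVP in the gas phase on the E-alkene path, -1.0 kcal/mol, is lower than that on the Z-alkene path, 1.3 kcal/mol.

The barrier in electronic energy above the reactant at its lowest located minimum at B3LYP-D3(BJ)/def2-SVP in the gas phase on the Z-alkene path, 19.3 kcal/mol, is lower than that on the E-alkene path, 29.6 kcal/mol.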